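Both reactions start from the same cyclic nitrone, `C[C:6]1=[N+:2]([O-:3])CCC1`. Its ring carbon C6 bears a methyl group and is double-bonded to the positively charged nitrogen N2, which carries the oxygen O3. One partner is the alkene `C/C=C\C(F)(F)F`, and the reaction as drawn is `C[C:6]1=[N+:2]([O-:3])CCC1.C/[CH:4]=[CH:8]\C(F)(F)F>>C[C@@:6]12CCC[N:2]1[O:3][C@@H:4](C)[C@H:8]2C(F)(F)F`. The other partner is `C/[CH:4]=[CH:8]\OC(F)(F)F`. On each alkene, C4 bears a methyl group. C8 bears the group that differs: trifluoromethyl in one member, trifluoromethoxy in the other.

Where does that group stand relative to the reacting atoms? C6-C8 forms and O3-C4 forms, so the changed group sits on an atom that gains a bond. The methyl groups on C4 and C6 are the same in both members.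

What should this one change do to the barrier? The forecaster reasoned that a trifluoromethyl group on C8 would lower the empty orbital of the alkene. It expected that group to stabilise negative charge developing at C8. A trifluoromethoxy group should place its oxygen lone pair at the wrong end of the alkene for this pairing of atoms. Its fluorines were expected to cancel much of that donation. The forecaster judged that this alkene would be neither a good donor nor a good acceptor here. The forecaster concluded that the trifluoromethyl member should have the lower barrier, and it guessed a size for the gap.

Here the level is ωB97M-V/def2-TZVP//B3LYP-D3(BJ)/def2-SVP in the gas phase, energies are told in electronic energy and a barrier is measured from the separated molecules, save where something else is named. The members are compared by their exo transition states, and the endo ones are left out. On the ranking of the two members, the blind forecast that the trifluoromethyl member would have the lower barrier holds: the barrier in electronic energy above the separated molecules at ωB97M-V/def2-TZVP//B3LYP-D3(BJ)/def2-SVP in the gas phase for the trifluoromethyl member, 11.4 kcal/mol, is lower than that for the trifluoromethoxy member, 15.6 kcal/mol. The blind forecast of 2.5 kcal/mol for the gap by which the trifluoromethyl member would lie below the other, both barriers taken in electronic energy above the separated molecules at ωB97M-V/def2-TZVP//B3LYP-D3(BJ)/def2-SVP in the gas phase, came out 1.7 kcal/mol too small, which counts as a hit. In the calculation, the barrier in electronic energy above the separated molecules at ωB97M-V/def2-TZVP//B3LYP-D3(BJ)/def2-SVP in the gas phase of the trifluoromethoxy member lies 4.2 kcal/mol above that of the trifluoromethyl member.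

What do the transition states look like, working outward from the changed group? Bond orders are Wiberg bond orders in the IAO basis and charges are IAO charges, at B3LYP-D3(BJ)/def2-SVP. C6-C8 ends on the carbon that bears the changed group, and O3-C4 is the other new bond. How far has each come, and what do C6 and O3 carry? The two members are about the same in the share of its change in bond order that C6-C8 has made, the share of its change in bond order that O3-C4 has made, the charge on C6 and the charge on O3, all at the transition state. At the transition state of the trifluoromethoxy member, O3-C4 and C6-C8 are about equally far along. Along the reaction path, the transition state is central in both members.

Where, then, do the two members part? On the carbon that bears the group, the charge on C8 at the transition state of the trifluoromethoxy member, -0.05 e, is more positive than that at the transition state of the trifluoromethyl member, -0.29 e. At the methyl-bearing alkene carbon, the charge on C4 at the transition state of the trifluoromethoxy member, -0.06 e, is more negative than that at the transition state of the trifluoromethyl member, -0.02 e.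

And where does the step end? The reaction energy in electronic energy between the separate, relaxed molecules of the two sides at ωB97M-V/def2-TZVP//B3LYP-D3(BJ)/def2-SVP in the gas phase for the trifluoromethyl member, -30.9 kcal/mol, and that for the trifluoromethoxy member, -30.3 kcal/mol, are about the same.

For the two transition states, the method behind the geometries has its own pair of barriers, and here the barrier in electronic energy above the separated molecules at B3LYP-D3(BJ)/def2-SVP in the gas phase for the trifluoromethyl member, 5.8 kcal/mol, is lower than that for the trifluoromethoxy member, 10.7 kcal/mol.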